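Two bonds have to be made in `CC(C)/[CH:2]=[S+:1]/[O-:3].C[C:6]#[C:7]C(F)(F)F>>CC(C)[C@@H:2]1[S:1][O:3][C:6](C)=[C:7]1C(F)(F)F`: C2-C7 and O3-C6, and none has to be broken outright. As drawn, from left to right, this step is a 1,3-dipolar cycloaddition of a sulfine (a thiocarbonyl oxide) to an alkyne. The sulfine is a chain of three reacting atoms, C2, S1 and O3. C2 carries one hydrogen and an isopropyl group and is doubly bonded to S1, and S1 is singly bonded to O3. As drawn, S1 has a formal plus charge and O3 a formal minus charge. The alkyne is a four-carbon molecule with a different group on each end of its triple bond: C6 carries a methyl group and C7 a trifluoromethyl group. Neither alkyne carbon carries a hydrogen. The two outer atoms of the chain, C2 and O3, each take one alkyne carbon, while S1 in the middle takes no new bond. The pairing as drawn joins C2 to C7, the carbon with the trifluoromethyl group, and O3 to C6, the carbon with the methyl group. At the saddle point the reacting atoms form a ring of five atoms. C2-S1 drops to a single bond, and the triple bond C7-C6 becomes a double bond. The product is a neutral five-membered ring of one sulfur, one oxygen and three carbons, with its one double bond in the ring between the two former alkyne carbons. C2 is now a stereocentre, drawn as a single hand. Counted from the separated molecules: electronic energies, gas phase, geometries from B3LYP-D3(BJ)/def2-SVP throughout. Between B3LYP-D3(BJ)/def2-SVP and ωB97M-V/def2-TZVP this step's barrier moves by +11.0 kcal/mol: from 5.4 kcal/mol to 16.4 kcal/mol. Among the 511 steps of its class computed alike the median move is +10.6 kcal/mol; between +9.5 kcal/mol and +11.7 kcal/mol lie eight of ten: this step lies inside that span. A next step of this class computed alike: its barrier at B3LYP-D3(BJ)/def2-SVP plus the class's median, give or take 1.1 kcal/mol, is what to expect at ωB97M-V/def2-TZVP: it held in eight of ten or more of these steps. On this step itself 5.4 kcal/mol with the median added gives 16.0 kcal/mol, 0.4 kcal/mol from the 16.4 kcal/mol at ωB97M-V/def2-TZVP: within that allowance.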